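`c1cc([C:1]2=[CH:9][C:6](=[O:10])[C:5](=[O:3])[O:7]2)ccn1`

A pyridine ring sits on C1 of `[O:10]=[C:6]1[CH:9]=[C:1](c2ccncc2)[O:7][C:5]1=[O:3]`, attached through its carbon opposite the nitrogen. C1 is also bonded to the ring oxygen O7 and, by the one carbon-carbon double bond of the oxygen-containing ring, to C9, which bears a single hydrogen. The other neighbour of O7 is C5, a carbonyl carbon bearing O3, and C5 is bonded directly to a second carbonyl carbon, C6, bearing O10. C6 is bonded in turn to C9, so the atoms C1, C9, C6, C5 and O7 make up a five-membered ring with two adjacent carbonyl groups. The reaction as drawn is `c1cc([C:1]2=[CH:9][C:6](=[O:10])[C:5](=[O:3])[O:7]2)ccn1>>c1cc([C:1]([CH:9]=[C:6]=[O:10])=[O:7])ccn1.[C-:5]#[O+:3]`. As drawn, from left to right, this step is a loss of carbon monoxide from a furan-2,3-dione to an alpha-oxoketene.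

Every atom of the five-membered ring carries a label, while the pyridine ring carries none and is drawn alike on both sides of the arrow. Two bonds break, O7-C5 and C5-C6, and both of them end at C5. C5 departs from the ring with O3 as its sole partner, and C5-O3 rises to a triple bond, drawn with a formal negative charge on C5 and a formal positive charge on O3: this is `[C-]#[O+]`. The ring opens at O7, which now has C1 as its one neighbour, and O7-C1 rises to a double bond. C9-C1 drops to a single bond. C6-C9 rises to a double bond. New in `[O:10]=[C:6]=[CH:9][C:1](=[O:7])c1ccncc1` are a ketone at C1, with the pyridine ring and C9 as its carbon neighbours, and a ketene at C6, which now bears C9 and O10 and nothing else.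

In this class one molecule passes through the saddle point; level, geometries and harmonic frequencies: B3LYP-D3(BJ)/def2-SVP; an ideal gas, 298.15 K, 1 atm; barriers count from the reactant at its lowest located minimum. A Gibbs free energy of activation adds to the electronic barrier the changes in zero-point energy, thermal enthalpy and, times minus the temperature, entropy. A correction of -4.1 kcal/mol leads from 27.6 kcal/mol in electronic energy to 23.5 kcal/mol in free energy. One molecule keeps its translation and nearly all its rotation: the entropy term alone comes to -2.1 kcal/mol. Four in five of 313 counted reactions of the class show a correction from -4.5 kcal/mol to -3.2 kcal/mol, median -4.0 kcal/mol; here it lies inside that range. For a further reaction of the class: its electronic barrier less 4.0 kcal/mol, margin 0.8 kcal/mol: enough in at least four of five counted reactions. For this reaction the median correction gives 23.6 kcal/mol, the computed barrier 23.5 kcal/mol: a gap of 0.1 kcal/mol, inside the margin.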